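Which groups sit on the reacting atoms of `c1ccc([C:5]2=[CH:7][C:10](=[O:9])[C:1](=[O:3])[O:8]2)c(-c2ccncc2)c1>>c1ccc([C:5]([CH:7]=[C:10]=[O:9])=[O:8])c(-c2ccncc2)c1.[C-:1]#[O+:3]`? C5 carries an aryl group: a benzene ring whose neighbouring ring carbon bears a pyridine ring, attached through the carbon opposite its nitrogen. C7 carries one hydrogen. C10 and C1 each carry a carbonyl oxygen, O9 and O3, and O8 is the ring oxygen between C1 and C5.

As drawn, from left to right, this step is a loss of carbon monoxide from a furan-2,3-dione to an alpha-oxoketene.

What does the reactant's ring look like? It has five members, one of them oxygen. Going round from the oxygen, the atoms are O8, C5, C7, C10 and C1. The C5-C7 bond is drawn double, and the two carbonyl carbons stand side by side, joined by the C1-C10 bond. No bond of the benzene ring or the pyridine ring changes.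

Which bonds break? Two of them, O8-C1 and C1-C10. Both are bonds to C1, and with them gone C1 has no link to the ring. It departs with O3 as carbon monoxide, `[C-:1]#[O+:3]`, whose C1-O3 bond is drawn triple.

What is new in the open chain `[O:9]=[C:10]=[CH:7][C:5](=[O:8])c1ccccc1-c1ccncc1`? The O8-C5 bond rises to a double bond, and C5 now bears O8, the aryl group and C7. The C7-C5 bond drops to a single bond. The C10-C7 bond rises to a double bond, and C10 is now bonded to two atoms, C7 and O9, each by a double bond.

Counted from the reactant at its lowest located minimum: electronic energies, gas phase, geometries from B3LYP-D3(BJ)/def2-SVP throughout.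

Between B3LYP-D3(BJ)/def2-SVP and B3LYP-D3(BJ)/def2-TZVP this step's barrier moves by -3.5 kcal/mol: from 28.7 kcal/mol to 25.2 kcal/mol.

Among the 219 steps of its class computed alike the median move is -3.4 kcal/mol; between -4.3 kcal/mol and -2.9 kcal/mol lie eight of ten: this step lies inside that span.

A next step of this class computed alike: its barrier at B3LYP-D3(BJ)/def2-SVP plus the class's median, give or take 0.9 kcal/mol, is what to expect at B3LYP-D3(BJ)/def2-TZVP: it held in eight of ten or more of these steps.

This step's own sum, 25.3 kcal/mol, misses its barrier at B3LYP-D3(BJ)/def2-TZVP by 0.1 kcal/mol: within the allowance.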